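In `CC(C)[C:7](C)=[C:6]=O.FC(F)C[CH:2]=[O:9]>>CC(C)[C@@:7]1(C)[C:6](=O)[O:9][C@H:2]1CC(F)F`, the bonds C7-C2 and C6-O9 form, while C7-C6 and C2-O9, each double as drawn, drop to a single bond. One molecule is a ketene: its central carbon C6 is joined to C7 and to a terminal oxygen atom, and C7, the end carbon, bears a methyl group and an isopropyl group. The other molecule is an aliphatic aldehyde. Its carbonyl carbon C2 is joined to O9 and bears a hydrogen atom and a methylene group, and that methylene group carries a difluoromethyl group. The product contains a new ring of four atoms. C7, C6, O9 and C2 make up this ring. C6 now bears O9 beside its carbonyl oxygen. C7 now bears four carbon neighbours, and C2 bears O9, C7, its hydrogen atom and the methylene group. C7 and C2 are both stereocentres in the drawing, each with a defined configuration. The numbers of 43 reactions of our own computing, each, as drawn, a [2+2] cycloaddition of a ketene with a carbonyl compound to a beta-lactone, stand together on a card (a summary in numbers, counted over reactions of one class) of this reaction's class; all of them pair dichloroketene, or a ketene with a methyl group and a further group on its end carbon, with an aliphatic aldehyde. Electronic energies throughout, at ωB97M-V/def2-TZVP//B3LYP-D3(BJ)/def2-SVP in the gas phase; barriers are measured from the separated molecules. The card's median barrier is 20.5 kcal/mol, and eight of ten of its barriers lie between 14.8 kcal/mol and 26.1 kcal/mol. For a member left out, the estimate by the others' median lies 3.4 kcal/mol from its calculated barrier on the mean; it comes within two kcal/mol for 37% of the members. Without this reaction in the count the card's median, its estimate, is 20.3 kcal/mol. Calculated, this reaction's barrier is 26.3 kcal/mol. This barrier lies over the upper end of the span in which eight of ten of the card's barriers lie. At 6.0 kcal/mol too low, the estimate's miss is larger than the card's mean error of 3.4 kcal/mol. At the saddle point, C7-C2 spans 2.11 Å to 2.60 Å over the card's middle eight tenths, is estimated at 2.39 Å and calculated at 2.23 Å; C6-O9 spans 1.58 Å to 2.08 Å over the card's middle eight tenths, is estimated at 1.86 Å and calculated at 1.94 Å.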